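One bond has to be made and none has to be broken in `CC(C)/[N:5]=[C:2](\C)[N-:1][N+:9]#[C:8]C1CC1>>CC(C)[n:5]1[c:2](C)[n:1][n:9][c:8]1C1CC1`: C8-N5 closes the ring. The open chain runs from N5 through C2, N1 and N9 to C8, so its two ends are joined. C8-N9 starts as a triple bond, C2-N5 as a double bond and N1-C2 as a single bond, and in the product all three are ring bonds. C8 carries the cyclopropyl group, C2 the methyl group and N5 the isopropyl group. N1 bears the formal negative charge and N9 the formal positive one. The product carries no formal charges, and it holds a five-membered ring beside the cyclopropyl ring.

As drawn, from left to right, this step is a ring closure of an N-imidoyl nitrile imine to a 4H-1,2,4-triazole.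

That leaves several questions open. How high is the saddle point on the way to C8-N5? From where is that height counted? How does the number respond to a change of level, and to a surrounding medium?

Take the height. Throughout, the level is ωB97M-V/def2-TZVP//B3LYP-D3(BJ)/def2-SVP in the gas phase, the energies are given in electronic energy and a barrier is counted from the reactant at its lowest located minimum, unless something else is named. The saddle point of this ring closure stands at a barrier that comes to 2.2 kcal/mol in electronic energy above the reactant at its lowest located minimum at ωB97M-V/def2-TZVP//B3LYP-D3(BJ)/def2-SVP in the gas phase.

Is that the only way to count from the reactant side? The path itself starts at a minimum of its own. That starting point gives a barrier that comes to 2.1 kcal/mol in electronic energy above the minimum at the reactant end of the path at ωB97M-V/def2-TZVP//B3LYP-D3(BJ)/def2-SVP in the gas phase.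

What do other levels make of the same geometries? Level after level on the same structures (the saddle point and the minima on both sides, from B3LYP-D3(BJ)/def2-SVP), the barrier in electronic energy above the reactant at its lowest located minimum in the gas phase reads 3.9 kcal/mol at B3LYP-D3(BJ)/def2-SVP, 3.2 kcal/mol at B3LYP-D3(BJ)/def2-TZVP, 3.9 kcal/mol at PBE0-D3(BJ)/def2-SVP, 3.1 kcal/mol at ωB97X-D/def2-TZVP and 2.2 kcal/mol at ωB97M-V/def2-TZVP.

How does each compare with the level of the geometries themselves? Take the triple-zeta set on the same functional: going from B3LYP-D3(BJ)/def2-SVP to B3LYP-D3(BJ)/def2-TZVP//B3LYP-D3(BJ)/def2-SVP, in electronic energy in the gas phase, moves the barrier, counted from the reactant at its lowest located minimum, by 0.7 kcal/mol: the two values count as about the same. Then comes the change of functional alone: going from B3LYP-D3(BJ)/def2-SVP to PBE0-D3(BJ)/def2-SVP//B3LYP-D3(BJ)/def2-SVP, in electronic energy in the gas phase, moves the barrier, counted from the reactant at its lowest located minimum, by 0.0 kcal/mol: the two values count as about the same. The remaining comparison changes both: going from B3LYP-D3(BJ)/def2-SVP to ωB97X-D/def2-TZVP//B3LYP-D3(BJ)/def2-SVP, in electronic energy in the gas phase, moves the barrier, counted from the reactant at its lowest located minimum, by 0.8 kcal/mol: the two values count as about the same.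

What happens to the barrier once a continuum surrounds the molecule? Acetonitrile comes in two models, and here is the one: at B3LYP-D3(BJ)/def2-SVP, in electronic energy, a conductor-like polarizable continuum model of acetonitrile in place of the gas phase moves the barrier, counted from the reactant at its lowest located minimum, by 0.9 kcal/mol: the two values count as about the same. The second model of that solvent gives this: at B3LYP-D3(BJ)/def2-SVP, in electronic energy, the SMD (solvation model based on density) continuum model of acetonitrile in place of the gas phase moves the barrier, counted from the reactant at its lowest located minimum, by 0.8 kcal/mol: the two values count as about the same. Toluene also has two: at B3LYP-D3(BJ)/def2-SVP, in electronic energy, a conductor-like polarizable continuum model of toluene in place of the gas phase moves the barrier, counted from the reactant at its lowest located minimum, by 0.4 kcal/mol: the two values count as about the same. Its second model completes the set: at B3LYP-D3(BJ)/def2-SVP, in electronic energy, the SMD (solvation model based on density) continuum model of toluene in place of the gas phase moves the barrier, counted from the reactant at its lowest located minimum, by 0.1 kcal/mol: the two values count as about the same.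

Where does the step lead?

The ring closure has a -55.7 kcal/mol reaction energy in electronic energy between the minima at the two ends of the path at B3LYP-D3(BJ)/def2-SVP in the gas phase.

The same step shows a -62.9 kcal/mol reaction energy in electronic energy between the minima at the two ends of the path at ωB97M-V/def2-TZVP//B3LYP-D3(BJ)/def2-SVP in the gas phase.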